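In `CC(=O)O/C(C)=[C:6]1/[CH2:7][C:3](=O)[O:2]1>>CC(=O)OC(C)=[C:6]=[CH2:7].O=[C:3]=[O:2]`, C6 carries a double bond out of the ring to a carbon that bears a methyl group and an acetoxy group, C7 is a methylene, and C3 carries a carbonyl oxygen. As drawn, from left to right, this step is a loss of carbon dioxide from a 4-alkylidene beta-lactone to an allene. The reactant `CC(=O)O/C(C)=[C:6]1/[CH2:7][C:3](=O)[O:2]1` is built on a four-membered ring. Going round it, O2 is joined to the carbonyl carbon C3, C3 to the methylene carbon C7, C7 to the alkene carbon C6, and C6 to O2, all by single bonds. On the product side stand two molecules. The small one, `O=[C:3]=[O:2]`, is carbon dioxide: C3 with O2 and the carbonyl oxygen. The other, `[CH2:7]=[C:6]=C(C)OC(C)=O`, is the allene, with C7 as its terminal methylene, C6 as its central carbon, and the carbon with the methyl and acetoxy groups at its other end. The bonds C7-C3 and O2-C6 are gone. No pair of atoms is joined on the product side that was apart in the reactant. C7-C6 rises to a double bond. C3-O2 rises to a double bond as well.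

A reaction energy is the difference between the separate, relaxed molecules of the two sides; only the level of the energy changes: the geometries are those of B3LYP-D3(BJ)/def2-SVP; all energies are electronic energies in the gas phase. The reaction energy of this step is 1.2 kcal/mol at B3LYP-D3(BJ)/def2-SVP, -4.4 kcal/mol at B3LYP-D3(BJ)/def2-TZVP; the shift is -5.6 kcal/mol; the two levels give the reaction energy opposite signs. In this class, with 60 steps counted, the median shift is -6.2 kcal/mol, with eight of ten between -7.3 kcal/mol and -5.8 kcal/mol; among those counted, this step lies over that span. For a further step in this class, its reaction energy at B3LYP-D3(BJ)/def2-SVP less 6.2 kcal/mol stands for the one at B3LYP-D3(BJ)/def2-TZVP; the margin is 1.1 kcal/mol, as far as that span reaches from the median; such a margin covers the move from one level to the other and says nothing of the error left at the second. On this step: 1.2 kcal/mol less 6.2 kcal/mol gives -5.0 kcal/mol; the calculation at B3LYP-D3(BJ)/def2-TZVP has -4.4 kcal/mol, a gap of 0.6 kcal/mol, inside the margin; since the margin is the span's longer side, a step beyond the end nearer the median can still lie inside it. B3LYP-D3(BJ)/def2-TZVP puts this step's reaction energy too low: on the same geometries ωB97M-V/def2-TZVP gives +2.0 kcal/mol. Whether the step is uphill or downhill therefore depends on the level.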